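Read the drawing first: `[n:7]1[n:2][c:3]([n:9][n:10][c:6]1-c1ccc(C(Nc2n[nH]c(N)c2/N=N/c2cccc(O)c2)=O)cc1)C.C1C[CH:11]=[CH:8]1>>c1(O)cc(ccc1)/N=N/c1c(n[nH]c1N)NC(c1ccc(cc1)[C@@:6]12[C@@H:11]3CC[C@@H:8]3[C@@:3]([N:9]=[N:10]1)([N:2]=[N:7]2)C)=O`. In the substrate, C3 carries a methyl group and C6 carries a benzene ring. That benzene ring has an amide group at its para position, and the amide nitrogen bears a pyrazole ring with an azo link. C3 stands between N2 and N9, and C6 stands between N7 and N10. In the cyclobutene, C8 and C11 are the alkene carbons, and each bears one hydrogen. The new bonds are C6-C11 and C3-C8, which join the two molecules. In the product, C11-C8 is a single bond, while N9-N10 and N7-N2 are double bonds.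

Read left to right, the step is a cycloaddition of an alkene to a tetrazine, as far as the bicycle that still holds nitrogen.

The forecaster saw the drawings, the bonds that change, the method and the questions, and no number. The forecaster reasoned that the ring of the substrate would offer a low-lying acceptor orbital with large coefficients on C3 and C6, and that this would lower the barrier. The forecaster expected the methyl group on C3 to deactivate the ring slightly, and it expected the aryl group on C6 to activate the ring modestly. The forecaster thought that the azo end of the molecule might help hold the two partners together, and that this would raise the barrier. The forecaster pictured both new bonds as long at the transition state. The forecaster expected C3-C8 to be a little shorter than C6-C11. The forecaster reasoned that bonding at the methyl-bearing C3 would push developing charge and spin density toward C6, where the aryl ring could spread it. It reasoned that C6 would lose its conjugation with the aryl ring if it pyramidalized early.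

Now the saddle point. C6-C11 at the saddle point, 2.18 Å, is longer than C3-C8, 2.12 Å. The blind forecast of 2.27 Å for C6-C11 at the transition state ended up 0.09 Å too long. The guess of 2.20 Å for C3-C8 came out 0.08 Å too long. Set beside those distances, the bicycle has C6-C11 at 1.55 Å at the product end and a C3-C8 distance of 1.54 Å at the product end of the path.

Charges and Wiberg bond orders come from GFN2-xTB. The two new bonds show a C6-C11 bond order of 0.27 at the saddle and a C3-C8 bond order of 0.31. The old alkene link has a C11-C8 bond order of 1.52. On the substrate side, the nitrogen pairs have an N9-N10 bond order of 1.54 and an N7-N2 bond order of 1.53. The ring bonds at C6 come with an N10-C6 bond order of 1.23 and a C6-N7 bond order of 1.24, and those at C3 with a C3-N9 bond order of 1.23 and a C3-N2 bond order of 1.23.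

How high is the climb?

The coordinates and energies were produced by OrbMol v2 (a neural network potential). The potential was trained to match ωB97M-V with def2-TZVPD. Energies and geometries both include a correction from a small network taught on related steps at the potential's target DFT level. Barriers are counted from the complex of both partners, in gas-phase electronic energy. For this step the computation returns an activation barrier of 15.1 kcal/mol. The blind guess of 16.0 kcal/mol for the barrier came out 0.9 kcal/mol too high. For the bicycle as a whole, the computed balance is an energy of reaction of -23.7 kcal/mol from the first minimum to the last. One conformer and arrangement of the partners was followed, and a lower one is not ruled out.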